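Two groups stand on the ring of the reactant: a dimethoxymethyl group, whose central carbon carries two methoxy groups and one hydrogen, and an exocyclic carbonyl oxygen. The step as drawn is `COC(OC)[c:7]1[n:8][s:9][c:1](=O)[o:6]1>>COC(OC)[C:7]#[N+:8][S-:9].O=[C:1]=[O:6]`. As drawn, from left to right, this step is a loss of carbon dioxide from a 1,3,4-oxathiazol-2-one to a nitrile sulfide.

The reactant `COC(OC)[c:7]1[n:8][s:9][c:1](=O)[o:6]1` is a five-membered ring of two carbons, one nitrogen, one sulfur and one oxygen. C7 carries the dimethoxymethyl group and is bonded in the ring to N8 and O6; C1 carries the carbonyl oxygen and is bonded in the ring to O6 and S9; N8 and S9 are bonded to each other. Two ring bonds break, C7-O6 and S9-C1, and the ring opens into two molecules. No bond forms between atoms that are apart in the reactant. One product holds C1, O6 and the carbonyl oxygen: C1-O6 rises to a double bond, and `O=[C:1]=[O:6]` is carbon dioxide, with C1 doubly bonded to both oxygens. The other product, the open-chain nitrile sulfide `COC([C:7]#[N+:8][S-:9])OC`, holds C7, N8, S9 and the dimethoxymethyl group. In it C7-N8 is a triple bond, N8 bears a formal positive charge, and S9 bears a formal negative charge and is bonded to N8 alone.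

The geometries come from B3LYP-D3(BJ)/def2-SVP and stay the same at both levels; the comparison is of electronic energies in the gas phase; reaction energies are differences between the separate, relaxed molecules of the two sides. From B3LYP-D3(BJ)/def2-SVP to B3LYP-D3(BJ)/def2-TZVP this step's reaction energy goes from 15.1 kcal/mol to 12.1 kcal/mol: a shift of -3.0 kcal/mol. Within the class, over 261 counted steps, the median shift is -2.9 kcal/mol, with eight of ten between -3.2 kcal/mol and -2.2 kcal/mol; among those counted, this step lies inside that span. As to a further step of the class, its reaction energy at B3LYP-D3(BJ)/def2-SVP less 2.9 kcal/mol stands for the one at B3LYP-D3(BJ)/def2-TZVP, allowing 0.7 kcal/mol, that span's farthest reach from its median; the margin tells how well the one level can stand in for the other in this class, not how accurate either is. Applied to this step, the rule turns 15.1 kcal/mol into 12.2 kcal/mol (less 2.9 kcal/mol); the value computed at B3LYP-D3(BJ)/def2-TZVP is 12.1 kcal/mol; 0.1 kcal/mol apart, inside the margin.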